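`C[C@:4]1(c2ccc(Br)cc2)[CH:8]=[CH:1][CH2:6][S:2]1(=O)=O`

Two carbon groups sit on C4 of the starting ring, a methyl group and a phenyl ring with bromine at its para position, and C4 is also bonded to S2 and C8. The step as drawn is `C[C@:4]1(c2ccc(Br)cc2)[CH:8]=[CH:1][CH2:6][S:2]1(=O)=O>>C/[C:4](c1ccc(Br)cc1)=[CH:8]\[CH:1]=[CH2:6].O=[S:2]=O`.

The step drawn here, read from left to right, is a cheletropic loss of sulfur dioxide from a 3-sulfolene to a diene.

The reactant `C[C@:4]1(c2ccc(Br)cc2)[CH:8]=[CH:1][CH2:6][S:2]1(=O)=O` has a five-membered ring of four carbons and one sulfur, and S2 carries two doubly bonded oxygens. C8 and C1 each bear one hydrogen and share the ring's carbon-carbon double bond. C6 is a methylene carbon joined to C1 and S2, which gives S2 a fully substituted carbon on one side and a methylene carbon on the other. C4 is a stereocentre, drawn in one configuration.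

C4-S2 breaks and C6-S2 breaks, and S2 leaves with its two oxygens as `O=S=O`. The organic product `[CH2:6]=[CH:1]/[CH:8]=[C:4](\C)c1ccc(Br)cc1` is an open chain of four carbons. C4-C8 rises to a double bond, C1-C6 rises to a double bond, and C8-C1 drops to a single bond. C4 now bears the methyl group and the bromophenyl ring at one end of the diene and is a stereocentre no more. C6 is now a terminal methylene group at the other end. The drawing places the methyl group and C1 on the same side of the C4-C8 double bond.

The two barriers are taken from the reactant at its lowest located minimum; one level serves throughout, B3LYP-D3(BJ)/def2-SVP in the gas phase, for geometries and harmonic frequencies too; in this class one molecule passes through the saddle point.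

Zero-point energy is what a molecule's vibrations keep at absolute zero; a barrier takes in its change from starting point to saddle point.

With zero-point energy the barrier of this step reads 15.8 kcal/mol, in electronic energy 17.7 kcal/mol: they differ by the correction, -1.9 kcal/mol.

Over 488 counted steps of the class: a median correction of -2.0 kcal/mol, -2.2 kcal/mol to -1.7 kcal/mol for four in five; this step's correction lies inside that range.

To estimate a further step of this class, take 2.0 kcal/mol off its electronic barrier and expect to be within 0.3 kcal/mol, as for at least four in five counted steps.

Here: 17.7 kcal/mol less 2.0 kcal/mol leaves 15.7 kcal/mol, against 15.8 kcal/mol computed: 0.1 kcal/mol apart, inside the margin. This step's electronic barrier is better taken from ωB97M-V/def2-TZVP, which on the same geometries gives 32.4 kcal/mol.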